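`Brc1ccc([CH2:5][OH:9])cc1.CC(C)[CH:4]=[O:7]>>Brc1ccc([CH:5]=[O:9])cc1.CC(C)[CH2:4][OH:7]`

`COC[CH2:5][OH:9].CC(C)[CH:4]=[O:7]>>COC[CH:5]=[O:9].CC(C)[CH2:4][OH:7]`

As drawn, from left to right, either reaction is an uncatalysed transfer of two hydrogens from an alcohol to a carbonyl group.

Same in both: the aldehyde `CC(C)[CH:4]=[O:7]`, with C4 as the carbonyl carbon, double-bonded to O7 and carrying an isopropyl group. Same too are the reacting atoms of the alcohol: C5 holds O9 and H5, and O9 holds H9. Two bonds form, H5-C4 and H9-O7. Two break, H5-C5 and O9-H9. H5 ends up on the carbonyl carbon and H9 on the carbonyl oxygen. C5-O9 rises to a double bond and C4-O7 drops to a single bond.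

The alcohol is what differs. In the 4-bromophenyl member it is `Brc1ccc([CH2:5][OH:9])cc1`, a benzene ring on C5 with bromine para to that position. In the methoxymethyl member it is `COC[CH2:5][OH:9]`, where C5 carries a methylene that leads on to a methoxy oxygen. The one changed group sits directly on C5, the carbon whose bond to H5 breaks.

Products: the 4-bromophenyl member gives the aldehyde `[O:9]=[CH:5]c1ccc(Br)cc1`, the methoxymethyl member gives the aldehyde `COC[CH:5]=[O:9]`, and both turn the aldehyde partner into the primary alcohol `CC(C)[CH2:4][OH:7]`, with C4 holding the former H5 and O7 holding the former H9.

Both media use one set of geometries, optimised in the gas phase; electronic energy and the level B3LYP-D3(BJ)/def2-SVP apply to every barrier here; which barrier is the lower is said only for gaps over 1.0 kcal/mol; for either member a barrier is the height above the separated molecules.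

The 4-bromophenyl member comes to a barrier of 16.3 kcal/mol in the gas phase, the methoxymethyl member to one of 20.5 kcal/mol: the two lie 4.2 kcal/mol apart, and the 4-bromophenyl member has the lower barrier.

The 4-bromophenyl member's barrier stands at 18.7 kcal/mol and the methoxymethyl member's at 22.1 kcal/mol in a conductor-like polarizable continuum model of acetonitrile; the gap is 3.4 kcal/mol, and the lower barrier is the 4-bromophenyl member's.

With the change of medium the 4-bromophenyl member's barrier moves by +2.4 kcal/mol and the methoxymethyl member's by +1.6 kcal/mol: the gap (the methoxymethyl member's barrier less the 4-bromophenyl member's) goes from +4.2 kcal/mol to +3.4 kcal/mol and so moves by 0.8 kcal/mol.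

Across 250 counted pairs of 226 reactions in this class, a gap moves by 0.4 kcal/mol in the median where a barrier moves by 2.4 kcal/mol (sizes alone), and by 0.9 kcal/mol or less in eight pairs of ten; 136 of the pairs have a gap that is called in the gas phase: in the conductor-like model of acetonitrile the order is kept in 111 of these, turned round in none and too close to call in 25; this pair is one of those counted.

When a further pair of the class is taken up, the gap in the gas phase stands for the gap in the conductor-like model of acetonitrile, give or take 0.9 kcal/mol in eight cases of ten; against a gap's 0.4 kcal/mol, a barrier's own median move is 2.4 kcal/mol: twice as much or more; how true the continuum model is lies outside these numbers.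

Worked on this pair: a move of 0.8 kcal/mol, within the allowance of 0.9 kcal/mol; the 4-bromophenyl member has the lower barrier in the gas phase and in the conductor-like model of acetonitrile alike: the order holds.

How often such an estimate holds was counted on some computed cases of the class; for further cases it may hold less often.

With the geometries unchanged, a better level, ωB97M-V/def2-TZVP, gives gas-phase barriers of 25.4 kcal/mol for the 4-bromophenyl member and 29.1 kcal/mol for the methoxymethyl member.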